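Student: What happens to the atoms in `C[C:7]([CH3:8])=[C:9](C)[CH-:6][N+:10]#[C:5]CC#N>>C[C:7](=[CH2:8])/[C:9](C)=[CH:6]\[N:10]=[CH:5]\CC#N`, and how high is the climb?

Tutor: Let us start at the reactant end of the path, where every bond stands as drawn in `C[C:7]([CH3:8])=[C:9](C)[CH-:6][N+:10]#[C:5]CC#N`. Read the chain atom by atom. C5 is triple-bonded to N10 and carries a side arm that ends in the cyano group. N10 holds the formal positive charge and is joined to C6, which holds the formal negative charge. C6 is bonded to C9. C9 carries a methyl group and is double-bonded to C7, and C7 carries two methyl groups, one of them C8 with H8 among its hydrogens.

As drawn, from left to right, this step is a [1,6] shift of hydrogen from a methyl group, cis to the dipole on the far carbon of the vinyl group, to the nitrile carbon of a C-vinyl nitrile ylide, giving a 2-azatriene.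

Now set the drawn product `[CH2:8]=[C:7](C)/[C:9](C)=[CH:6]\[N:10]=[CH:5]\CC#N` beside the reactant. In that structure the former H8 sits on C5, which is double-bonded to N10 and keeps its side arm, and the formal charges are gone. H8-C8 breaks and H8-C5 forms: one bond breaks and one forms. Along the chain, C8-C7 rises to a double bond, C7-C9 drops to a single bond, and C9-C6 rises to a double bond.

Along the path the bonds change in one stage. What stays open is where the transition state lies along that path and how high it stands.

One convention for the energies: unless the sentence names something else, read every energy as electronic energy at B3LYP-D3(BJ)/def2-SVP in the gas phase and every barrier as measured from the minimum at the reactant end of the path. And one for the bonds: by bond order is meant the Wiberg bond order in the IAO basis, by charge the IAO charge.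

Take H8 with its two carbons, C5 and C8: 26% of the way along the stretch of the path in which the bonds change, the electronic energy at B3LYP-D3(BJ)/def2-SVP in the gas phase lies 7.1 kcal/mol above the minimum at the reactant end of the path; H8-C5 measures 1.86 Å (bond order 0.10), H8-C8 measures 1.13 Å (0.84).

Where does the transition state lie? The transition state lies at 59% of the stretch of the path in which the bonds change.

And how far have the bond changes come at that point? Judged by how far the bond changes have come at the transition state, 43% on average (under 40% early, over 60% late), the transition state is central; the per cent of the stretch says where it lies on the way, which is another measure.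

How high is the climb to it? It comes to a barrier of 11.2 kcal/mol in electronic energy above the minimum at the reactant end of the path at B3LYP-D3(BJ)/def2-SVP in the gas phase, set beside a barrier of 15.7 kcal/mol in electronic energy above the minimum at the reactant end of the path at ωB97M-V/def2-TZVP//B3LYP-D3(BJ)/def2-SVP in the gas phase.

Beyond the saddle point, look again at H8-C5 and H8-C8: 76% of the way along the stretch of the path in which the bonds change, the electronic energy at B3LYP-D3(BJ)/def2-SVP in the gas phase lies 3.6 kcal/mol above the minimum at the reactant end of the path; H8-C5 measures 1.15 Å (bond order 0.75), H8-C8 measures 1.65 Å (0.17).

The point at 76% of that stretch is not the path's end: its energy stands 22.5 kcal/mol above the minimum at the product end of the path. The step has a reaction energy of -18.9 kcal/mol in electronic energy between the minima at the two ends of the path at B3LYP-D3(BJ)/def2-SVP in the gas phase.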